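Question: how does the dienone `C=C/C=C\C(=O)C1CCC1` close to the cyclic enol ether `C1=CCOC(C2CCC2)=C1`, where on the path does the transition state lie, and how high is the barrier?

Start with the labelled reactant, `C1CC([C:9](/[CH:6]=[CH:1]\[CH:4]=[CH2:5])=[O:2])C1`. The carbonyl carbon C9 carries a cyclobutyl group and the oxygen O2. On its other side it is joined to C6, and the chain then runs through C1 and C4 to C5, a methylene end with no substituent. The double bond between C6 and C1 is drawn with C9 and C4 on the same side. In the product, `C1CC([C:9]2=[CH:6][CH:1]=[CH:4][CH2:5][O:2]2)C1`, O2 is bonded to C5, so a six-membered ring has closed. C5-O2 forms. C4-C1 rises to a double bond and C6-C9 rises to a double bond. C5-C4 drops to a single bond, C1-C6 drops to a single bond, and C9-O2 drops to a single bond. The cyclobutyl ring is the same on both sides.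

From the structures alone, the forecaster reasoned that this is a thermal ring closure of six electrons with the carbonyl oxygen taking the place of one chain end. It thought that the cyclobutyl group outside the new ring should not change the barrier much. The forecaster expected no help and no harm from the unsubstituted methylene end. For a closure of this kind through one cyclic transition state it guessed a middling barrier. The forecaster judged the two ends of the step to be nearly balanced in energy, so the transition state should be central. It also pictured bond shifts and ring closure going on jointly, so the path should run in one stage with a single maximum.

Now follow the path from the reactant end. Two conventions are needed: barriers are counted from the minimum at the reactant end of the path; unless something else is named they are given in electronic energy, in the gas phase, at B3LYP-D3(BJ)/def2-SVP, and the bond orders are of Wiberg's kind, in the IAO basis. The quantity to watch is the contact between the methylene end and the oxygen. At the start, 4% into the stretch of the path in which the bonds change, the electronic energy at B3LYP-D3(BJ)/def2-SVP in the gas phase stands at 11.4 kcal/mol above the minimum at the reactant end of the path; C5-O2 is 2.31 Å long (bond order 0.10). The next thing to look at is the same contact at the top of the profile, where 44% into that stretch the energy stands at 16.5 kcal/mol; C5-O2 is 1.97 Å long (bond order 0.39). That is the saddle point, and the calculation finds a 16.5 kcal/mol barrier in electronic energy above the minimum at the reactant end of the path at B3LYP-D3(BJ)/def2-SVP in the gas phase; a single-point energy on the same geometries yields a 16.7 kcal/mol barrier in electronic energy above the minimum at the reactant end of the path at ωB97M-V/def2-TZVP//B3LYP-D3(BJ)/def2-SVP in the gas phase. On the height, the blind forecast of 24.0 kcal/mol for the barrier in electronic energy above the minimum at the reactant end of the path at B3LYP-D3(BJ)/def2-SVP in the gas phase was 7.5 kcal/mol too high. The blind forecast that the transition state would be central does not hold: judged by how far the bond changes have come, the transition state is early. As to the course of the bond changes, the forecast that the path would run in one stage holds: along the path the bonds change in one stage.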